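Let us begin with what the drawing gives us. On the left stands the alcohol `COC[CH2:7][OH:4]`. C7 carries the hydroxyl oxygen O4 and the hydrogen H7, and next to C7 sits a methylene group bearing a methoxy group. O4 carries H4. Beside this molecule we put the imine `C/[N:8]=[CH:3]/C1OCCO1`. N8 carries a methyl group and is doubly bonded to C3. C3 is joined to a carbon of a ring. That ring is five-membered, and the carbon in question sits between its two oxygens.

We write the whole change with its labels: `COC[CH2:7][OH:4].C/[N:8]=[CH:3]/C1OCCO1>>COC[CH:7]=[O:4].C[NH:8][CH2:3]C1OCCO1`.

As drawn, from left to right, this step is an uncatalysed transfer of two hydrogens from an alcohol to an imine.

Two bonds form, H7-C3 and H4-N8, and two break, H7-C7 and O4-H4. C7-O4 rises to a double bond and C3-N8 drops to a single bond.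

What should we make of this from the structures alone? The forecaster pictured both partners in one cyclic arrangement of C7, O4, H4, N8, C3 and H7. It reasoned that one transition state would serve both hydrogen motions, so the path should run in one stage with no intermediate. The forecaster argued that a carbon-hydrogen bond would have to break against what it mistook for an essentially unpolarised partner (the imine's C3-N8 bond is in fact polar) with no catalyst and no strong activation, and it judged that this would fix the height of the barrier. The forecaster reasoned that the proton would be the lighter, more mobile component, though it was mistaken about the weight: proton and hydride have essentially the same mass. It expected O4-H4 to change before H4-N8. The forecaster thought that the hydride transfer would be the hard part and that the products should be of comparable stability to the reactants. It concluded that the transition state should sit near the middle of the path.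

Now we walk the path, and we fix our terms on the board: here the level is B3LYP-D3(BJ)/def2-SVP in the gas phase, energies are told in electronic energy and a barrier is measured from the complex of the two partners, save where something else is named. The charges are IAO charges and the bond orders are of Wiberg's kind, in the IAO basis.

Our eyes go to H7 and H4: once 26% of the stretch of the path in which the bonds change lies behind, the electronic energy at B3LYP-D3(BJ)/def2-SVP in the gas phase has come to 24.9 kcal/mol above the complex of the two partners; H7-C3 measures 1.64 Å (bond order 0.17), H4-N8 measures 1.39 Å (0.29), H7-C7 measures 1.16 Å (0.76), O4-H4 measures 1.07 Å (0.59).

Where does the transition state lie? The transition state lies at 37% of the stretch of the path in which the bonds change.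

The blind forecast that the transition state would be central holds: the four forming and breaking bonds have made 47% of their change in bond order at the transition state, on average: by that measure (under 40% early, over 60% late) it is central; where it lies on the way, in per cent of the stretch, is another measure.

How high is the climb? The calculation gives a 36.8 kcal/mol barrier at ωB97M-V/def2-TZVP//B3LYP-D3(BJ)/def2-SVP in the gas phase, in electronic energy, above the complex of the two partners. The path itself carries a 30.6 kcal/mol barrier at B3LYP-D3(BJ)/def2-SVP in the gas phase, in electronic energy, above the complex of the two partners. The blind forecast of 33.0 kcal/mol for the barrier in electronic energy above the complex of the two partners at B3LYP-D3(BJ)/def2-SVP in the gas phase lies 2.4 kcal/mol over the calculated value.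

And the sequence of O4-H4 and H4-N8 along the path? The blind forecast that O4-H4 would change before H4-N8 along the path stays open: the calculation does not settle it.

For the hydrogen H4, O4-H4 is half changed at 35% of the stretch of the path in which the bonds change, and H4-N8 is half changed at 35% of that stretch. For the hydrogen H7, H7-C7 is half changed at 43% of that stretch, and H7-C3 is half changed at 44% of that stretch.

The blind forecast that the path would run in one stage holds: the path runs in one stage.

We read off H7-C3 and H4-N8 once more: once 95% of the stretch of the path in which the bonds change lies behind, the electronic energy at B3LYP-D3(BJ)/def2-SVP in the gas phase has come to 5.9 kcal/mol above the complex of the two partners; H7-C3 measures 1.12 Å (bond order 0.88), H4-N8 measures 1.02 Å (0.85), H7-C7 measures 2.01 Å (0.04), O4-H4 measures 1.81 Å (0.05).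

From the point at 95% of that stretch the energy has 7.9 kcal/mol yet to fall to the minimum at the product end of the path. We close with a -2.0 kcal/mol reaction energy at B3LYP-D3(BJ)/def2-SVP in the gas phase, in electronic energy, between the minima at the two ends of the path.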